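For the step `[H]/[N:3]=[CH:2]/[C:7](C)=[N:4]\C>>C[N:4]1[C:7]2(C)[NH:3][CH:2]12`, how high is the barrier and what is the reaction energy? Give both in the following convention. The RGD1 data set reports no path followed from this saddle point at a DFT level; it assigned the saddle point to this reaction with a trained classifier. The saddle point and the energies are the set's: electronic energies at B3LYP-D3/TZVP in the gas phase, each side as the set optimised it. Ours, at B3LYP-D3(BJ)/def2-SVP on the set's geometries, are the bond orders (Wiberg, IAO basis) and the IAO charges.

What can be read off the drawn structures? The reactant is an open chain with two carbon-nitrogen double bonds joined through the C2-C7 single bond. N3 carries a hydrogen, N4 a methyl group, and C7 a methyl group as well. The product is a bicycle of two three-membered rings that share the C2-C7 bond.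

Which bonds change? C7-N3 forms and C2-N4 forms, each nitrogen bonding to the carbon of the other imine unit. C7-N4 drops to a single bond, and C2-N3 drops to a single bond. No atom leaves, and the product is one molecule.

What kind of transition state is this? The reacting atoms C2, N3, C7 and N4 form a ring of four atoms.

How do the two new bonds compare at the saddle point? In the optimised structure, C2-N4 at the transition state, 1.52 Å, is shorter than C7-N3, 1.95 Å. On the shares of change: C7-N3 has made 64% of its change in bond order at the transition state, and C2-N4 has made 87% of its change in bond order.

Where does the saddle point lie between the two sides? By the calculation, the saddle point is late.

How high is the climb? The calculation gives a 71.5 kcal/mol barrier above the reactant.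

How does the bicyclic product stand in energy? The computed result is a 62.1 kcal/mol reaction energy.

What holds the product against the way back? The same energies leave a reverse barrier above the product that comes to 9.4 kcal/mol.

The answer: a barrier of 71.5 kcal/mol above the reactant at B3LYP-D3/TZVP; a reaction energy of 62.1 kcal/mol at B3LYP-D3/TZVP.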